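Let us start with what is drawn on the board. The diene `COC/[CH:4]=[CH:6]/[CH:3]=[CH2:7]` carries a methoxymethyl group on C4, at one end of its four-carbon chain, and C7, at the other end, is a bare methylene. The second molecule, `C1COC([CH:8]=[O:9])O1`, is an aldehyde: C8 is double-bonded to O9, and C8 also carries a five-membered ring with two oxygens in it.

Written out whole, the step is `COC/[CH:4]=[CH:6]/[CH:3]=[CH2:7].C1COC([CH:8]=[O:9])O1>>COC[C@H:4]1[CH:6]=[CH:3][CH2:7][O:9][C@H:8]1C1OCCO1`. The step drawn here, read from left to right, is a hetero-Diels-Alder reaction of a diene with a heterodienophile. Two bonds form, C4-C8 and C7-O9, and the drawn product has a new six-membered ring of five carbons and one oxygen. C6-C3 rises to a double bond. C4-C6 drops to a single bond, C3-C7 drops to a single bond, and C8-O9 drops to a single bond.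

The calculation locates a saddle point for this step, where the reacting atoms form a ring of six atoms and the shape is endo. The saddle point and the minima on both sides are optimised at B3LYP-D3(BJ)/def2-SVP, and every other level we write up is a single point on those geometries. Two questions now stand on the board. How high is the barrier at the geometry's own level? And how far does that number differ from level to level?

The level is B3LYP-D3(BJ)/def2-SVP in the gas phase, the energies are given in electronic energy and a barrier is counted from the separated molecules, unless something else is named. We begin there, with a barrier of 12.8 kcal/mol at B3LYP-D3(BJ)/def2-SVP in the gas phase, in electronic energy, above the separated molecules. For the whole step, the calculation arrives at a reaction energy of -28.9 kcal/mol at B3LYP-D3(BJ)/def2-SVP in the gas phase, in electronic energy, between the separate, relaxed molecules of the two sides.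

Now the single points, one name at a time. We write down a barrier of 23.4 kcal/mol at B3LYP/def2-SVP//B3LYP-D3(BJ)/def2-SVP in the gas phase, in electronic energy, above the separated molecules. Set against B3LYP-D3(BJ)/def2-SVP, B3LYP/def2-SVP//B3LYP-D3(BJ)/def2-SVP raises the barrier, counted from the separated molecules, by 10.6 kcal/mol; both barriers are in electronic energy in the gas phase. Beside that barrier goes a reaction energy of -18.8 kcal/mol at B3LYP/def2-SVP//B3LYP-D3(BJ)/def2-SVP in the gas phase, in electronic energy, between the separate, relaxed molecules of the two sides.

The next line on the board carries a barrier of 23.4 kcal/mol at B3LYP/6-31G(d)//B3LYP-D3(BJ)/def2-SVP in the gas phase, in electronic energy, above the separated molecules. Set against B3LYP-D3(BJ)/def2-SVP, B3LYP/6-31G(d)//B3LYP-D3(BJ)/def2-SVP raises the barrier, counted from the separated molecules, by 10.6 kcal/mol; both barriers are in electronic energy in the gas phase. For the whole step, we note a reaction energy of -18.3 kcal/mol at B3LYP/6-31G(d)//B3LYP-D3(BJ)/def2-SVP in the gas phase, in electronic energy, between the separate, relaxed molecules of the two sides.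

Another name joins the board, with a barrier of 16.1 kcal/mol at PBE0-D3(BJ)/def2-TZVP//B3LYP-D3(BJ)/def2-SVP in the gas phase, in electronic energy, above the separated molecules. Set against B3LYP-D3(BJ)/def2-SVP, PBE0-D3(BJ)/def2-TZVP//B3LYP-D3(BJ)/def2-SVP raises the barrier, counted from the separated molecules, by 3.3 kcal/mol; both barriers are in electronic energy in the gas phase. Its entry for the whole step is a reaction energy of -30.3 kcal/mol at PBE0-D3(BJ)/def2-TZVP//B3LYP-D3(BJ)/def2-SVP in the gas phase, in electronic energy, between the separate, relaxed molecules of the two sides.

Two entries remain, and they share a basis set. The first of them has a barrier of 17.6 kcal/mol at M06-2X/6-311+G(d,p)//B3LYP-D3(BJ)/def2-SVP in the gas phase, in electronic energy, above the separated molecules. Set against B3LYP-D3(BJ)/def2-SVP, M06-2X/6-311+G(d,p)//B3LYP-D3(BJ)/def2-SVP raises the barrier, counted from the separated molecules, by 4.8 kcal/mol; both barriers are in electronic energy in the gas phase. We pair it with a reaction energy of -31.5 kcal/mol at M06-2X/6-311+G(d,p)//B3LYP-D3(BJ)/def2-SVP in the gas phase, in electronic energy, between the separate, relaxed molecules of the two sides.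

The last entry has a barrier of 19.6 kcal/mol at ωB97X-D/6-311+G(d,p)//B3LYP-D3(BJ)/def2-SVP in the gas phase, in electronic energy, above the separated molecules, and for the whole step a reaction energy of -28.8 kcal/mol at ωB97X-D/6-311+G(d,p)//B3LYP-D3(BJ)/def2-SVP in the gas phase, in electronic energy, between the separate, relaxed molecules of the two sides. Set against B3LYP-D3(BJ)/def2-SVP, ωB97X-D/6-311+G(d,p)//B3LYP-D3(BJ)/def2-SVP raises the barrier, counted from the separated molecules, by 6.8 kcal/mol; both barriers are in electronic energy in the gas phase.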